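`c1ccc([N+:6](=[CH2:5])[O-:7])cc1.C/[CH:3]=[CH:1]\OC(F)(F)F`

The question is how high the barrier of this step stands, and how that number varies with the kind of energy and with the starting point of the count. On one partner N6 carries a phenyl group and O7, and its carbon C5 is an unsubstituted methylene end. On the other partner a double bond joins C1, which bears the trifluoromethoxy group, to C3, which bears a methyl group. The step as drawn is `c1ccc([N+:6](=[CH2:5])[O-:7])cc1.C/[CH:3]=[CH:1]\OC(F)(F)F>>C[C@@H:3]1[O:7][N:6](c2ccccc2)[CH2:5][C@@H:1]1OC(F)(F)F`. As drawn, from left to right, this step is a 1,3-dipolar cycloaddition of a nitrone to an alkene. Two bonds form, C5-C1 and O7-C3, and these close a ring of five atoms: O7, N6, C5, C1 and C3. C1-C3 drops to a single bond, and C5-N6 drops to a single bond as well.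

From the structures the forecaster reasoned that the fluorinated group would temper the nucleophilicity of the alkene. It expected the electronic barrier to lie above that of a simple vinyl ether. The forecaster thought that the cis pair of groups on the alkene would add a further cost. The forecaster reasoned that turning the two double bonds into new single bonds should release energy. It expected the lost conjugation between nitrone and phenyl ring to reduce that gain, and the cis pair of groups on the new ring should reduce it too.

Unless something else is named, an energy here is an electronic energy at ωB97M-V/def2-TZVP on geometries from B3LYP-D3(BJ)/def2-SVP in the gas phase and a barrier is counted from the separated molecules. On this convention the step has a barrier of 11.5 kcal/mol at ωB97M-V/def2-TZVP//B3LYP-D3(BJ)/def2-SVP in the gas phase, in electronic energy, above the separated molecules. The blind forecast of 16.5 kcal/mol for the barrier in electronic energy above the separated molecules at ωB97M-V/def2-TZVP//B3LYP-D3(BJ)/def2-SVP in the gas phase came out 5.0 kcal/mol too high.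

The kind of energy comes first. Zero-point energy brings a barrier of 12.8 kcal/mol at ωB97M-V/def2-TZVP//B3LYP-D3(BJ)/def2-SVP in the gas phase, in electronic energy with zero-point energy, above the separated molecules. Enthalpy brings a barrier of 12.3 kcal/mol at ωB97M-V/def2-TZVP//B3LYP-D3(BJ)/def2-SVP in the gas phase, in enthalpy, above the separated molecules. The next kind is free energy, where the calculation has a barrier of 26.2 kcal/mol at ωB97M-V/def2-TZVP//B3LYP-D3(BJ)/def2-SVP in the gas phase, in free energy (harmonic, 1 atm), above the separated molecules. The treatment of the low modes then gives a barrier of 27.3 kcal/mol at ωB97M-V/def2-TZVP//B3LYP-D3(BJ)/def2-SVP in the gas phase, in free energy (low modes after Grimme, 1 atm), above the separated molecules. The standard state names the reference at which every species enters a free energy; for dissolved species that reference is a fixed concentration, in place of a fixed gas pressure. On the molar standard state the calculation arrives at a barrier of 25.4 kcal/mol at ωB97M-V/def2-TZVP//B3LYP-D3(BJ)/def2-SVP in the gas phase, in free energy (low modes after Grimme, 1 M), above the separated molecules.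

The starting point of the count is the second choice. The two partners also form a complex, and the saddle point lies at a barrier of 18.1 kcal/mol at ωB97M-V/def2-TZVP//B3LYP-D3(BJ)/def2-SVP in the gas phase, in electronic energy, above the complex of the two partners. The same complex as zero gives a barrier of 19.9 kcal/mol at ωB97M-V/def2-TZVP//B3LYP-D3(BJ)/def2-SVP in the gas phase, in free energy (low modes after Grimme, 1 M), above the complex of the two partners.

The step leads to the isoxazolidine ring of the product. The separated molecules show a reaction energy of -38.5 kcal/mol at ωB97M-V/def2-TZVP//B3LYP-D3(BJ)/def2-SVP in the gas phase, in electronic energy, between the separate, relaxed molecules of the two sides. The path has a reaction energy of -32.0 kcal/mol at ωB97M-V/def2-TZVP//B3LYP-D3(BJ)/def2-SVP in the gas phase, in electronic energy, between the minima at the two ends of the path. The geometry optimisation has a reaction energy of -27.0 kcal/mol at B3LYP-D3(BJ)/def2-SVP in the gas phase, in electronic energy, between the minima at the two ends of the path. The blind forecast of -25.0 kcal/mol for the reaction energy in electronic energy between the separate, relaxed molecules of the two sides at ωB97M-V/def2-TZVP//B3LYP-D3(BJ)/def2-SVP in the gas phase came out 13.5 kcal/mol too high. The path computed for this step runs through the endo saddle point, though the exo one is lower in energy.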